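Read the groups off the drawing first: `COC(=O)[C:7](C#N)=[N+:8]=[N-:2].COC(=O)O[CH:1]=[CH2:5]>>COC(=O)O[C@H:1]1[C@@:7](C#N)(C(=O)OC)[N:8]=[N:2][CH2:5]1`. C7 carries an ester group and a cyano group, and it is doubly bonded to N8, with N2 at the end of the chain. On the other side, C1 carries the oxygen of a carbonate group, and C5 is a plain methylene end.

What has to change? C7-C1 forms and N2-C5 forms, so a ring of five atoms closes, while C7-N8 and C1-C5 each drop to a single bond. As drawn, from left to right, this step is a 1,3-dipolar cycloaddition of a diazo compound to an alkene.

What would you expect from the structures alone? The forecaster reasoned that the ester and cyano groups would leave the diazo partner electron-poor and that the carbonate oxygen would leave the alkene electron-rich. It reasoned that such a pair should react readily. It thought that joining C7 to the oxygen-bearing C1 would go against the natural pairing and make the step a little harder, but it was probably mistaken about the pairing, since the usual polarity matches the nucleophilic C5 with the electrophilic N2, as drawn. For the reaction energy, the forecaster reasoned that turning pi bonds into new single bonds should pay strongly. It expected a cost from losing the delocalised charge of the diazo partner. It thought the quaternary carbon beside the carbonate-bearing ring carbon would cost something too. It concluded that the gain should outweigh these costs.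

So how high is the barrier? Unless something else is named, an energy here is an electronic energy at ωB97M-V/def2-TZVP on geometries from B3LYP-D3(BJ)/def2-SVP in the gas phase and a barrier is counted from the separated molecules. The calculation gives a 20.9 kcal/mol barrier above the separated molecules, in electronic energy at ωB97M-V/def2-TZVP//B3LYP-D3(BJ)/def2-SVP in the gas phase. The blind forecast of 17.0 kcal/mol for the barrier in electronic energy above the separated molecules at ωB97M-V/def2-TZVP//B3LYP-D3(BJ)/def2-SVP in the gas phase came out 3.9 kcal/mol too low.

Now change the kind of energy. Zero-point energy is the vibrational energy that a molecule keeps even in its lowest vibrational state. With that term included, you have a 22.1 kcal/mol barrier above the separated molecules, in electronic energy with zero-point energy at ωB97M-V/def2-TZVP//B3LYP-D3(BJ)/def2-SVP in the gas phase. Enthalpy brings a 21.4 kcal/mol barrier above the separated molecules, in enthalpy at ωB97M-V/def2-TZVP//B3LYP-D3(BJ)/def2-SVP in the gas phase. Next comes a 36.0 kcal/mol barrier above the separated molecules, in free energy (harmonic, 1 atm) at ωB97M-V/def2-TZVP//B3LYP-D3(BJ)/def2-SVP in the gas phase. And the low modes? Treating them differently leaves you with a 36.8 kcal/mol barrier above the separated molecules, in free energy (low modes after Grimme, 1 atm) at ωB97M-V/def2-TZVP//B3LYP-D3(BJ)/def2-SVP in the gas phase. The standard state is the remaining choice, and there you find a 34.1 kcal/mol barrier above the separated molecules, in free energy (harmonic, 1 M) at ωB97M-V/def2-TZVP//B3LYP-D3(BJ)/def2-SVP in the gas phase. With both choices made, the step shows a 34.9 kcal/mol barrier above the separated molecules, in free energy (low modes after Grimme, 1 M) at ωB97M-V/def2-TZVP//B3LYP-D3(BJ)/def2-SVP in the gas phase.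

What if you keep the structures and swap the method? Keeping the structures of the saddle point and of the minima on both sides as B3LYP-D3(BJ)/def2-SVP gave them, the barrier in electronic energy above the separated molecules in the gas phase is 13.9 kcal/mol at B3LYP-D3(BJ)/def2-SVP, 22.6 kcal/mol at B3LYP/6-31G(d), 21.1 kcal/mol at ωB97X-D/6-311+G(d,p), 18.9 kcal/mol at ωB97X-D/def2-SVP and 20.9 kcal/mol at ωB97M-V/def2-TZVP. Now take each method against the geometry's own level. Going from B3LYP-D3(BJ)/def2-SVP to B3LYP/6-31G(d)//B3LYP-D3(BJ)/def2-SVP, in electronic energy in the gas phase, raises the barrier, counted from the separated molecules, by 8.7 kcal/mol. Next, going from B3LYP-D3(BJ)/def2-SVP to ωB97X-D/6-311+G(d,p)//B3LYP-D3(BJ)/def2-SVP, in electronic energy in the gas phase, raises the barrier, counted from the separated molecules, by 7.2 kcal/mol. Finally, going from B3LYP-D3(BJ)/def2-SVP to ωB97X-D/def2-SVP//B3LYP-D3(BJ)/def2-SVP, in electronic energy in the gas phase, raises the barrier, counted from the separated molecules, by 5.0 kcal/mol.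

Where does the step lead? The path ends with a -19.1 kcal/mol reaction energy between the minima at the two ends of the path, in electronic energy at ωB97M-V/def2-TZVP//B3LYP-D3(BJ)/def2-SVP in the gas phase. The geometry's own level gives a -10.0 kcal/mol reaction energy between the minima at the two ends of the path, in electronic energy at B3LYP-D3(BJ)/def2-SVP in the gas phase. The separated molecules show a -25.3 kcal/mol reaction energy between the separate, relaxed molecules of the two sides, in electronic energy at ωB97M-V/def2-TZVP//B3LYP-D3(BJ)/def2-SVP in the gas phase. The blind forecast of -29.0 kcal/mol for the reaction energy in electronic energy between the separate, relaxed molecules of the two sides at ωB97M-V/def2-TZVP//B3LYP-D3(BJ)/def2-SVP in the gas phase came out 3.7 kcal/mol too low.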